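What the forecaster could see was the drawing below, with the bonds that change, the level and the medium; what it could not see was any number from the calculation. Here is the step as drawn: `COCc1ccc([N+:9]#[C-:1])cc1.Cl[c:10]1[n:4][n:7][c:5](Cl)[n:8][n:3]1>>COCc1ccc([N:9]=[C:1]2[C@:10]3(Cl)[N:4]=[N:7][C@@:5]2(Cl)[N:8]=[N:3]3)cc1`. As drawn, from left to right, this step is a [4+1] cycloaddition of an isocyanide to a 1,2,4,5-tetrazine. Partner A is `[C-:1]#[N+:9]c1ccc(COC)cc1`, which bears C1 and N9, and partner B is `Cl[c:10]1[n:4][n:7][c:5](Cl)[n:8][n:3]1`, which bears N3, N4, C5, N7, N8 and C10.

Read it like any scheme on a whiteboard. Partner A ends in a carbon, C1, attached to N9, and N9 carries the benzene ring with its methoxymethyl group. Partner B is a ring of six atoms, four nitrogens and two carbons, with a chlorine on each carbon. Those carbons are C10 and C5. They stand opposite each other in the ring, with N3 and N4 next to C10 and with N7 and N8 next to C5. Two bonds form, C1-C10 and C1-C5, and C1 ends up bridging the ring from one side to the other. In the drawn product, N3-N8 rises to a double bond, N7-N4 rises to a double bond, C1-N9 drops from a triple to a double bond, and each chlorine stays on its carbon.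

The forecaster reasoned that the two chlorines would pull density away from C10 and C5. The forecaster reasoned that the lone pair on C1 would lead the attack on one ring carbon. The forecaster expected C10 to be that carbon, with C1 closer to it than to C5. The forecaster reasoned that the ring would have to pucker, and that uniting two molecules would add an entropic cost to the barrier. Both forming bonds should stay well stretched beyond their final lengths at the saddle point, and the transition state should sit in the central region of the path.

Now the calculation. For the energies, unless something else is named, barriers are counted from the separated molecules and given in free energy (low modes after Grimme, 1 M), in the gas phase, at ωB97M-V/def2-TZVP//B3LYP-D3(BJ)/def2-SVP. Getting both molecules into shape is the first cost on the way up. The 0.3 kcal/mol of electronic energy to distort partner A, the 30.5 kcal/mol of electronic energy to distort partner B and the electronic interaction energy of -21.5 kcal/mol between them add up to the barrier of 9.3 kcal/mol in electronic energy above the separated molecules at B3LYP-D3(BJ)/def2-SVP in the gas phase. Getting over the saddle point needs a barrier of 26.0 kcal/mol at ωB97M-V/def2-TZVP//B3LYP-D3(BJ)/def2-SVP in the gas phase, in free energy (low modes after Grimme, 1 M), above the separated molecules. The blind forecast of 26.0 kcal/mol for the barrier in free energy (low modes after Grimme, 1 M) above the separated molecules at ωB97M-V/def2-TZVP//B3LYP-D3(BJ)/def2-SVP in the gas phase was exactly right, which counts as a hit. The far side of the step comes out with a reaction energy of 8.6 kcal/mol at ωB97M-V/def2-TZVP//B3LYP-D3(BJ)/def2-SVP in the gas phase, in free energy (low modes after Grimme, 1 M), between the separate, relaxed molecules of the two sides.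

Next, the geometry of the two new contacts. The optimised structure has C1-C10 measuring 2.11 Å at the transition state, and the path ends with C1-C10 measuring 1.57 Å at the product end of the path. The blind forecast of 2.08 Å for C1-C10 at the transition state was 0.03 Å too short, which counts as a hit. The other contact shows C1-C5 measuring 1.99 Å, and the path ends with C1-C5 measuring 1.58 Å at the product end of the path. The blind forecast of 2.45 Å for C1-C5 at the transition state was 0.46 Å too long. Side by side, C1-C5 at the transition state, 1.99 Å, is shorter than C1-C10, 2.11 Å. The guess that C1 would be closer to C10 than to C5 does not hold as labelled, though C10 and C5 are equivalent in the starting tetrazine.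

Next comes the bonding itself, and the charges are IAO charges and the bond orders are of Wiberg's kind, in the IAO basis, at B3LYP-D3(BJ)/def2-SVP. Charge moves across in the same step: partner A has given up 0.25 e of charge at the transition state, and partner B has taken up 0.25 e of charge at the transition state. C1 carries -0.11 e on C1 at the reactant end of the path and 0.08 e on C1 at the transition state. The two forming bonds show a C1-C10 bond order of 0.33 and a C1-C5 bond order of 0.40. The nitrogen pairs in the ring show an N3-N8 bond order of 1.59 and an N7-N4 bond order of 1.59. Their carbon neighbours show a C10-N3 bond order of 1.21 and an N8-C5 bond order of 1.19. The old link to nitrogen in partner A shows a C1-N9 bond order of 2.46.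

How far has the step gone at the saddle point? C1-C10 has covered 39% of the way to its product bond order, and C1-C5 has covered 48% of the way to its product bond order. On average the two forming bonds stand at 43% of their change in bond order. The blind forecast that the transition state would be central holds: the saddle point is central.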